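Which groups sit on and next to the reacting atoms in this reaction as drawn, `c1ccc([C:11](=[CH:10]/[CH:4]=[CH2:6])/[CH:3]=[CH:7]\[CH3:8])cc1>>c1ccc([C:11](/[CH:10]=[CH:4]\[CH3:6])=[CH:3]/[CH:7]=[CH2:8])cc1`? On the left side, C8 is a methyl group, bound to C7 and carrying H8 among its three hydrogens. C6 is a methylene end, bound to C4 and carrying two hydrogens. C7 and C4, the neighbours of these two atoms, each carry one hydrogen and no substituent.

As drawn, from left to right, this step is a [1,7]-sigmatropic hydrogen shift.

What links C8 to C6? An open chain of seven carbons runs C8, C7, C3, C11, C10, C4, C6. In the reactant, double bonds join C7 to C3, C11 to C10 and C4 to C6, and single bonds join C8 to C7, C3 to C11 and C10 to C4. This makes the chain a conjugated triene that ends in the methyl group on one side and the methylene end on the other.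

Where is the one substituent? A phenyl group sits on C11, with three chain carbons on each side of it. C3 and C10, the neighbours of C11, each carry one hydrogen. No bond of the phenyl ring is among those that change.

Which bonds change? The H8-C8 bond breaks and the H8-C6 bond forms. C8-C7, C3-C11 and C10-C4 each rise to a double bond. C7-C3, C11-C10 and C4-C6 each drop to a single bond.

What is new in the product? C6 is now the methyl group, and C8 is the methylene end. Without the labels, the structures of reactant and product are identical.

Counted from the reactant at its lowest located minimum: electronic energies, gas phase, geometries from B3LYP-D3(BJ)/def2-SVP throughout. This step's barrier reads 25.6 kcal/mol at M06-2X/def2-TZVP and 27.2 kcal/mol at ωB97M-V/def2-TZVP, a move by +1.6 kcal/mol. The class's own record, 151 steps computed alike: a median move of +1.4 kcal/mol, eight of ten from +1.0 kcal/mol to +1.9 kcal/mol: this step lies inside that span. Add the class's median to a barrier at M06-2X/def2-TZVP: in eight of ten or more of these steps the sum lay within 0.5 kcal/mol of the barrier at ωB97M-V/def2-TZVP; on a next step of the class allow for as much. For this step the sum is 27.0 kcal/mol and the barrier at ωB97M-V/def2-TZVP 27.2 kcal/mol: 0.2 kcal/mol apart, within the allowance.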